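`FC(F)(F)O/[CH:5]=[CH:2]/[CH2:6][N:3]=[N+:1]=[N-:7]`

The drawing puts a trifluoromethoxy group on C5 and an azide on C6, with C2 between them: `FC(F)(F)O/[CH:5]=[CH:2]/[CH2:6][N:3]=[N+:1]=[N-:7]>>FC(F)(F)O[C@@H:5]([N:7]=[N+:1]=[N-:3])[CH:2]=[CH2:6]`. As drawn, from left to right, this step is a [3,3]-sigmatropic shift of an allylic azide (Winstein rearrangement).

The reactant is a three-carbon chain. C5 is the end that bears the oxygen of the trifluoromethoxy group and one hydrogen, and it is joined to C2 by a double bond, drawn trans, with that oxygen and C6 on opposite sides. C2 bears one hydrogen and is singly bonded to C6, a methylene carbon. C6 holds the azide through N3, the azide's inner nitrogen. N1 is the central nitrogen, drawn with the plus charge, and N7 is the terminal nitrogen, drawn with the minus charge. The atoms that take part make an open chain of six: C5, C2, C6, N3, N1, N7.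

Across the arrow, N7-C5 forms and N3-C6 breaks. C6-C2 rises to a double bond and C2-C5 drops to a single bond. N1-N3 and N7-N1 are drawn as double bonds on both sides of the arrow. The carbon-oxygen bond at C5 stays in place, and no hydrogen changes its carbon.

What is new in the product is the azide on C5, now attached through N7, with N3 as its terminal nitrogen carrying the minus charge. C5 now bears that azide, the trifluoromethoxy oxygen, one hydrogen and a vinyl group made of C2 and C6, and it is a stereocentre, drawn as one enantiomer.

Both barriers are electronic energies in the gas phase, counted from the reactant at its lowest located minimum, on geometries from B3LYP-D3(BJ)/def2-SVP. At B3LYP/def2-SVP this step's barrier is 27.9 kcal/mol, at B3LYP-D3(BJ)/def2-SVP 25.5 kcal/mol: a move by -2.4 kcal/mol. In its class, 46 steps computed alike, the same change comes to -2.7 kcal/mol in the median and to between -2.9 kcal/mol and -2.3 kcal/mol in eight of ten: this step lies inside that span. A next step of this class computed alike: its barrier at B3LYP/def2-SVP plus the class's median, give or take 0.4 kcal/mol, is what to expect at B3LYP-D3(BJ)/def2-SVP: it held in eight of ten or more of these steps. This step's own sum, 25.2 kcal/mol, misses its barrier at B3LYP-D3(BJ)/def2-SVP by 0.3 kcal/mol: within the allowance; without the median added the miss is 2.4 kcal/mol; this step is itself among the 46 steps counted.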